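`c1ccc([C:5]#[N+:2][S-:7])cc1.C[C:4]#[C:8]CO>>C[c:4]1[c:5](-c2ccccc2)[n:2][s:7][c:8]1CO`

`Fc1ccccc1[C:5]#[N+:2][S-:7].C[C:4]#[C:8]CO>>C[c:4]1[c:5](-c2ccccc2F)[n:2][s:7][c:8]1CO`

Taken from left to right as drawn, each of the two reactions is a 1,3-dipolar cycloaddition of a nitrile sulfide to an alkyne.

One atom separates the two structures: the phenyl member has a hydrogen on the aryl ring where the 2-fluorophenyl member has a fluorine. On the left-hand side of each reaction stand two molecules. One is the nitrile sulfide: the aryl ring on C5, C5 triple-bonded to N2, and N2 bonded to S7, with a formal plus charge on N2 and a formal minus charge on S7. The other is the alkyne, the same in both members: C4 and C8 are joined by the triple bond, C4 carries a methyl group and C8 a hydroxymethyl group. The right-hand side of each reaction is a single molecule built on a five-membered isothiazole ring. Its ring runs C4, C5, N2, S7, C8 and back to C4, and the formal charges are gone. The bonds new on the right-hand side are C5-C4 and S7-C8, in both members. Neither C5-N2 nor C4-C8 is a triple bond there: each is a ring bond. The aryl ring stands on C5, one of the atoms whose bonds change, on both sides. The fluorine of the 2-fluorophenyl member is further off, on the ring carbon next to the one bonded to C5, on both sides as well.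

Gas phase and electronic energy are common to the four reaction energies; the same structures, those optimised at B3LYP-D3(BJ)/def2-SVP, are used at both levels; two reaction energies within 1.0 kcal/mol of each other are too close to call; otherwise the more negative one is named as the lower; for both members the reaction energy is taken between the separate, relaxed molecules of the two sides, right-hand side less left-hand side.

At B3LYP/def2-SVP the reaction energy of the phenyl member is -66.4 kcal/mol and that of the 2-fluorophenyl member -67.7 kcal/mol; the difference comes to 1.3 kcal/mol, and the lower value belongs to the 2-fluorophenyl member.

The phenyl member has a reaction energy of -76.6 kcal/mol at B3LYP-D3(BJ)/def2-SVP, the 2-fluorophenyl member one of -77.9 kcal/mol: a difference of 1.3 kcal/mol, and the 2-fluorophenyl member lies lower.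

Subtracting the phenyl member's reaction energy from the 2-fluorophenyl member's gives the energy of a formal exchange: the 2-fluorophenyl member's reaction forwards, the phenyl member's backwards.

Between B3LYP/def2-SVP and B3LYP-D3(BJ)/def2-SVP the shifts in reaction energy are -10.2 kcal/mol for the phenyl member, -10.2 kcal/mol for the 2-fluorophenyl member: the difference stays at -1.3 kcal/mol, the same to the tenth.

For 434 counted pairs from 325 reactions of the class, 0.3 kcal/mol is the median size of a difference's change, 8.4 kcal/mol that of a reaction energy's shift; in eight pairs out of ten the change is 0.9 kcal/mol or less; a lower member is named at B3LYP/def2-SVP in 262 pairs; at B3LYP-D3(BJ)/def2-SVP that member stays lower in 212, gives way in none, and the call is too close in 50; this pair is one of the pairs counted for the class.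

For one more pair from the class, carry the difference at B3LYP/def2-SVP over unchanged; eight times out of ten the difference at B3LYP-D3(BJ)/def2-SVP lies within 0.9 kcal/mol of that; the lower member stays the lower in 212 of 262 pairs that can be ranked; a difference changes by 0.3 kcal/mol in the median, a reaction energy on its own shifts by 8.4 kcal/mol: at least twice as much; the counts compare one setting with the other and give no verdict on either level.

In this pair the difference is the same to the tenth at both settings, within the rule's 0.9 kcal/mol; the 2-fluorophenyl member stays the lower member, at B3LYP/def2-SVP and at B3LYP-D3(BJ)/def2-SVP.

How often such an estimate holds was counted on some computed cases of the class; for further cases it may hold less often.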